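Note to self, read the drawing before anything else: `N[CH:8]1CC(C=O)[NH:1][CH2:4]1>>[H]/[C-:4]=[NH+:1]/C(C=O)C[CH2:8]N`. An amino group sits on C8, which also bears one hydrogen; C4 is a ring methylene, H4 being one of its two hydrogens; N1 bears a hydrogen, and its other carbon neighbour carries a formyl group.

A carbon-hydrogen bond forms, a carbon-carbon bond breaks, a carbon-hydrogen bond breaks and a carbon-nitrogen single bond becomes a double bond: this pattern the step shares with the other members of its class, steps that start from one molecule, all from two public data sets, all recomputed at one level. For the class it counts which bonds change and which of them share an atom, nothing else in the molecule; no member has more than 10 non-hydrogen atoms.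

The reactant `N[CH:8]1[CH2:4][NH:1]C(C=O)C1` is a saturated five-membered ring of four carbons and one nitrogen. C4 is bonded to both N1 and C8, and a ring methylene links C8 to the carbon with the formyl group. That makes C4 the atom where all the changes meet: each of the three bonds on the list of changes that break or form at C4 or at H4 ties back to it or to its hydrogen. C8-C4 breaks, and the ring opens there. C4-H4 breaks and C8-H4 forms, with H4 ending up on the carbon that bears the amino group. C4-N1 rises to a double bond. At the saddle point C4, C8 and H4 form a three-membered ring of reacting atoms, and N1 lies outside it. The product `[H]/[C-:4]=[NH+:1]/C(C=O)C[CH2:8]N` is an open chain with C4 at its end: C4 bears one hydrogen and a formal negative charge, N1 bears a formal positive charge, and C8 is a methylene carrying the amino group.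

In this class one molecule passes through the saddle point; level, geometries and harmonic frequencies: B3LYP-D3(BJ)/def2-SVP; an ideal gas, 298.15 K, 1 atm; barriers count from the minimum at the reactant end of the path. The Gibbs free energy of activation is the electronic barrier plus the changes in zero-point energy and thermal enthalpy, plus the entropy term, which is minus the temperature times the change in entropy. In free energy the barrier of this step reads 61.0 kcal/mol, in electronic energy 65.8 kcal/mol: they differ by the correction, -4.8 kcal/mol. Taken alone the entropy term amounts to -0.1 kcal/mol; with one molecule, translation is kept and rotation nearly so, and what changes is vibration. 89 of this class's steps give a median correction of -5.5 kcal/mol; their middle four fifths span -6.4 kcal/mol to -4.3 kcal/mol; the step told here lies inside that range. An estimate for a further step of the class: its electronic barrier with 5.5 kcal/mol taken off, give or take 1.2 kcal/mol; at least four counted steps in five bear that out. Checked on this step itself: 60.3 kcal/mol from the rule, 61.0 kcal/mol from the calculation, a distance of 0.7 kcal/mol, inside the margin. On the same geometries the more reliable ωB97M-V/def2-TZVP gives this step an electronic barrier of 76.4 kcal/mol.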